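Read as drawn, the reactant `CC(=O)[N-:8]/[N+:4](C)=[N:5]/C(F)(F)F` is a chain of three nitrogens. N8 stands at one end, bears the formal negative charge and carries the acetyl group. N4 stands in the middle, bears the formal positive charge and carries a methyl group. N5 stands at the other end, is joined to N4 by a double bond and carries the trifluoromethyl group. The partner `CS[C:6]#[CH:9]` is a terminal alkyne: C6 carries the methylthio group and C9 carries the hydrogen atom. Either end of the chain can reach either end of the triple bond, and the fork lies there.

Path 2 joins N5 to C6 and N8 to C9, giving `CS[C:6]1=[CH:9][N:8](C(C)=O)[N:4](C)[N:5]1C(F)(F)F`. Path 1 joins N5 to C9 and N8 to C6, giving `CS[C:6]1=[CH:9][N:5](C(F)(F)F)[N:4](C)[N:8]1C(C)=O`. On each path two bonds form, N5-N4 drops to a single bond, and the triple bond between C6 and C9 becomes a double bond in the drawn product. The reacting atoms, three nitrogens and two carbons, form a ring of five atoms on both paths.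

The forecaster reasoned that the choice would be one of regiochemistry, decided by the polarisation of each partner. It reasoned that N8 would be the nucleophilic end of the chain, with the acetyl group stabilising its charge. It reasoned that the trifluoromethyl group would pull density away from N5 and make that atom the electrophilic end. The forecaster thought that sulfur would donate a lone pair into the triple bond. That donation should leave C9 as the nucleophilic carbon and C6 as the carbon that accepts a nucleophile. The forecaster argued that path 1 would pair each nitrogen with a matching carbon, while path 2 would reverse both pairings. The forecaster expected that path 1 would have the lower barrier, and it guessed at the size of the gap.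

What follows is electronic energy at ωB97M-V/def2-TZVP on geometries from B3LYP-D3(BJ)/def2-SVP in the gas phase wherever nothing else is named, with each barrier counted from the separated molecules. On the ranking of the two barriers, the blind forecast that path 1 would have the lower barrier holds: the barrier in electronic energy above the separated molecules at ωB97M-V/def2-TZVP//B3LYP-D3(BJ)/def2-SVP in the gas phase on path 2, 14.5 kcal/mol, is higher than that on path 1, 13.0 kcal/mol. The blind forecast of 3.0 kcal/mol for the gap by which path 1 would lie below the other, both barriers taken in electronic energy above the separated molecules at ωB97M-V/def2-TZVP//B3LYP-D3(BJ)/def2-SVP in the gas phase, came out 1.5 kcal/mol too large, which counts as a hit.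

Each path can now be followed to its saddle point, where the forming bonds can be inspected one by one. The paths differ in the partners at each terminus: N5 meets C9 on path 1 and C6 on path 2. Bond orders are Wiberg bond orders in the IAO basis, at B3LYP-D3(BJ)/def2-SVP. Of the new bonds, N5-C6 has made 22% of its change in bond order at the transition state of path 2, while N8-C9 has made 35% of its change in bond order. For the rival pairing, N5-C9 has made 37% of its change in bond order at the transition state of path 1, and N8-C6 has made 24% of its change in bond order. The transition state is early in both paths. The two paths are about the same in the mean share of their change in bond order that the two forming bonds have made and the synchronicity, all at the transition state.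

Beyond each saddle point lies a ring product, and the two products are isomers that differ in which of the acetyl and trifluoromethyl groups stands on the nitrogen bonded to C6. For the overall step, the reaction energy in electronic energy between the separate, relaxed molecules of the two sides at ωB97M-V/def2-TZVP//B3LYP-D3(BJ)/def2-SVP in the gas phase on path 1, -65.1 kcal/mol, and that on path 2, -65.7 kcal/mol, are about the same.

Path 1 is favoured over path 2, of the paths computed, and the barrier in electronic energy above the separated molecules at ωB97M-V/def2-TZVP//B3LYP-D3(BJ)/def2-SVP in the gas phase of path 2 lies 1.5 kcal/mol above that of path 1. Some of the levels tried name the other path. The barriers from the functional that supplied the geometries belong beside this result. The barrier in electronic energy above the separated molecules at B3LYP-D3(BJ)/def2-SVP in the gas phase on path 1, 6.7 kcal/mol, and that on path 2, 6.4 kcal/mol, are about the same.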